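Let us start with the bonds in `COCc1ccc[c:6]([N:4]=[N+:2]=[N-:1])[n:7]1>>COCc1ccc[c:6]2[n:4][n:2][n:1][n:7]12`. N7-N1 has to form, joining the ring nitrogen to the terminal nitrogen of the azide group, and as drawn nothing has to break. C6-N4 gains double-bond character. Counting around the right-hand structure, we find a new five-membered ring sharing an edge with the six-membered ring. The methoxymethyl group on the carbon bonded to N7 comes through unchanged.

As drawn, from left to right, this step is an azide-tetrazole ring closure.

So what do we want to ask of this step? How high is the saddle point between these two structures? Where does the product lie relative to the reactant? And how do those two numbers read when we change the level of theory?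

We should be clear about where the structures come from. The saddle point and the minima on both sides were optimised at B3LYP-D3(BJ)/def2-SVP, and every other level we take up is a single point on those structures. The level is B3LYP-D3(BJ)/def2-SVP in the gas phase, the energies are given in electronic energy and a barrier is counted from the reactant at its lowest located minimum, unless something else is named.

For the climb from the reactant to the saddle point, the calculation gives a barrier of 20.3 kcal/mol at B3LYP-D3(BJ)/def2-SVP in the gas phase, in electronic energy, above the reactant at its lowest located minimum. On the product side we write down a reaction energy of 0.3 kcal/mol at B3LYP-D3(BJ)/def2-SVP in the gas phase, in electronic energy, between the reactant and the product, each at its lowest located minimum.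

Now we leave the structures alone and move along the board. What do we get from PBE0-D3(BJ)/def2-SVP, which keeps the basis set and swaps the functional? This single point yields a barrier of 20.6 kcal/mol at PBE0-D3(BJ)/def2-SVP//B3LYP-D3(BJ)/def2-SVP in the gas phase, in electronic energy, above the reactant at its lowest located minimum. For the product side we now have a reaction energy of -4.0 kcal/mol at PBE0-D3(BJ)/def2-SVP//B3LYP-D3(BJ)/def2-SVP in the gas phase, in electronic energy, between the reactant and the product, each at its lowest located minimum. With B3LYP-D3(BJ)/def2-SVP as the reference, PBE0-D3(BJ)/def2-SVP//B3LYP-D3(BJ)/def2-SVP moves the barrier, counted from the reactant at its lowest located minimum, by no more than 0.3 kcal/mol, in electronic energy in the gas phase: the two values count as about the same.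

The next name on the board swaps the functional and the basis set at once. What does ωB97X-D/def2-TZVP give on the same structures? For the saddle point we write a barrier of 21.7 kcal/mol at ωB97X-D/def2-TZVP//B3LYP-D3(BJ)/def2-SVP in the gas phase, in electronic energy, above the reactant at its lowest located minimum. The product side comes out with a reaction energy of -3.6 kcal/mol at ωB97X-D/def2-TZVP//B3LYP-D3(BJ)/def2-SVP in the gas phase, in electronic energy, between the reactant and the product, each at its lowest located minimum. With B3LYP-D3(BJ)/def2-SVP as the reference, ωB97X-D/def2-TZVP//B3LYP-D3(BJ)/def2-SVP gives a barrier, counted from the reactant at its lowest located minimum, that is 1.4 kcal/mol higher, in electronic energy in the gas phase.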